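`CC(C)(C)[C+]([CH:7]=[CH2:8])[CH:2]=[CH2:3]>>CC(C)(C)C1=[CH:2][CH2:3][CH2:8][CH+:7]1`

`Fc1ccc([C+]([CH:7]=[CH2:8])[CH:2]=[CH2:3])cc1>>Fc1ccc(C2=[CH:2][CH2:3][CH2:8][CH+:7]2)cc1`

As drawn, from left to right, either reaction is a 4 pi electrocyclic ring closure of a pentadienyl cation.

The single change between the two structures is the group on the central carbon of the chain: a tert-butyl group in the tert-butyl member, a 4-fluorophenyl group in the 4-fluorophenyl member, whose fluorine stands para to the point of attachment. Everything else in the two reactants is the same. Each is a cation with a chain of five carbons and the formal positive charge on the central carbon, which carries the group and two vinyl arms, C2-C3 and C7-C8. In both reactions one bond forms, C8-C3, between the terminal methylene carbons of the two arms, and no bond breaks as drawn. C2-C3 drops to a single bond, and so does C8-C7, while the bond from the central carbon to C2 is drawn double in the product. The group sits on neither C3 nor C8, nor on a neighbour of either: the central carbon is bonded to C2 and C7, and these carry C3 and C8. Each product holds a five-membered ring with one ring double bond and the group on a ring carbon. As drawn, C3 and C8 are methylene carbons of that ring, and the formal positive charge stands on C7, next to the carbon that bears the group.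

Both media use one set of geometries, optimised in the gas phase; gaps of 1.0 kcal/mol or less are left uncalled; electronic energy and the level B3LYP-D3(BJ)/def2-SVP apply to every barrier here; a barrier means, for both members, the height above the reactant at its lowest located minimum.

In the gas phase the barrier is 7.8 kcal/mol for the tert-butyl member and 14.9 kcal/mol for the 4-fluorophenyl member; the tert-butyl member's is the lower by 7.1 kcal/mol.

The tert-butyl member comes to a barrier of 6.6 kcal/mol in a conductor-like polarizable continuum model of toluene, the 4-fluorophenyl member to one of 12.5 kcal/mol; the gap is 5.9 kcal/mol, and the lower barrier is the tert-butyl member's.

Going from the gas phase to the conductor-like model of toluene, the barrier of the tert-butyl member moves by -1.2 kcal/mol, that of the 4-fluorophenyl member by -2.4 kcal/mol; taken as the 4-fluorophenyl member's barrier less the tert-butyl member's, the gap is +7.1 kcal/mol in the gas phase and +5.9 kcal/mol in the conductor-like model of toluene, a move of 1.2 kcal/mol.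

For the 72 pairs counted in this class, which 38 reactions make up, by size, the median move is 1.9 kcal/mol for a barrier and 0.6 kcal/mol for a gap, and eight gaps of ten move by 1.1 kcal/mol or less; where the gap is called in the gas phase, in 61 pairs, the order holds in the conductor-like model of toluene in 59, turns in none and is too close to call in 2; this pair is among those counted.

If a further pair of this class is in question, the gap in the gas phase stands for the gap in the conductor-like model of toluene, give or take 1.1 kcal/mol in eight cases of ten; a single barrier is another matter: its median move, 1.9 kcal/mol, is at least twice the gap's, 0.6 kcal/mol; what is counted is what the change of medium does to a pair's gap, not the error of the continuum model.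

With 1.2 kcal/mol, the move of this pair's gap lies beyond the allowance of 1.1 kcal/mol; the order of the two holds, with the tert-butyl member the lower in the gas phase as in the conductor-like model of toluene.

How often such an estimate holds was counted on some computed cases of the class; for further cases it may hold less often.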